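Which bonds have to be made and which broken, named by their atom labels, in the step `COC(=O)[C:4]1=[CH:3][C@@H:9]2[C@@H](Cl)[C@H](C)[C@H:8]1[O:1][C:2]2=O>>COC(=O)[C:4]1=[CH:8][C@@H](C)[C@H](Cl)[CH:9]=[CH:3]1.O=[C:2]=[O:1]`?

The step drawn here, read from left to right, is a retro-Diels-Alder loss of carbon dioxide from the bicyclic adduct of a 2-pyrone and an alkene.

C9-C2 and C8-O1 are the two bonds that break, and no two atoms that stand apart in the reactant are joined on the product side. The reactant is one bicyclic molecule built on a six-membered carbon ring. A bridge of O1 and C2 spans C8 and C9 of that ring, whose one carbon-carbon double bond is C3-C4. C2 also bears a doubly bonded oxygen, so the bridge is a cyclic ester link.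

The product side holds two molecules. One is carbon dioxide, made of the bridge atoms: O1-C2 rises to a double bond, beside the carbonyl oxygen that C2 already bears. The other is the six-membered ring, now bridgeless, with two carbon-carbon double bonds. C9-C3 rises to a double bond, C4-C8 rises to a double bond, and C3-C4 drops to a single bond that links the two.

The methyl ester group stands on C4. C3, C8 and C9 each carry one hydrogen. A methyl group stands on the ring carbon next to C8, and a chlorine atom on the ring carbon next to C9.

In this class one molecule becomes two; a reaction energy here is the product side's energy less the reactant side's, taken between the separate, relaxed molecules of the two sides; a single level serves throughout, B3LYP-D3(BJ)/def2-SVP in the gas phase, for geometries and harmonic frequencies too. The electronic reaction energy of this step, -4.3 kcal/mol, becomes -7.6 kcal/mol with zero-point energy: the correction amounts to -3.3 kcal/mol. The correction is a change in zero-point energy, the energy that every vibration keeps even at absolute zero: where one molecule splits, some of its vibrations turn into translation and rotation of the two parts, which takes from the product side's zero-point energy. For the 8,144 computed steps of whatever class in which one molecule becomes two, the largest with 24 non-hydrogen atoms, the median of the corrections is -3.8 kcal/mol and four in five fall between -5.0 kcal/mol and -2.4 kcal/mol; where no class is known, take 3.8 kcal/mol off the electronic reaction energy and keep a margin of 1.4 kcal/mol. Set apart as this class, 384 counted steps show a median correction of -3.6 kcal/mol, with -3.8 kcal/mol to -3.1 kcal/mol for four in five; this step's own correction lies inside that range. The reaction energy with zero-point energy of a further step of this class is estimated by its electronic reaction energy less 3.6 kcal/mol, the margin being 0.5 kcal/mol, as far as that range reaches from the median; such a margin covers the correction alone and says nothing of how accurate either reaction energy is. The coarser rule, worked on this step, gives -8.1 kcal/mol where the calculation has -7.6 kcal/mol: 0.5 kcal/mol apart, inside the coarser rule's margin of 1.4 kcal/mol. The class's rule on this step: -4.3 kcal/mol less 3.6 kcal/mol gives -7.9 kcal/mol, 0.3 kcal/mol from the computed -7.6 kcal/mol, inside the class's margin of 0.5 kcal/mol; on this step the class's rule is the closer of the two.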